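The question is how high the barrier of the step `C1CC[C@H](CN1C)[N:9](CC(C)C)Cc1cc(ccc1C#N)Cl.[CH3:4][Cl:1]>>CC(C)C[N@+:9](Cc1cc(Cl)ccc1C#N)([C@@H]1CCCN(C)C1)[CH3:4].[Cl-:1]` stands and what its transition state looks like.

The forecaster could see the structures, the bonds that change, the level and the medium, and it could see no number of the calculation. As drawn, the step is a displacement of halide from an alkyl halide by a tertiary amine. N9 carries an isobutyl group, a benzyl group with a ring chlorine and a cyano group, and a carbon of a six-membered ring that holds a second nitrogen. C4 is the methyl carbon of the chloromethane, bonded to Cl1. N9-C4 forms and C4-Cl1 breaks. The products are a quaternary ammonium cation at N9 and the chloride ion.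

The forecaster reasoned that making a cation and an anion from two neutral partners would be costly. It expected a fairly late transition state with the carbon-chlorine bond considerably stretched. The forecaster thought that the three substituents on N9 would hinder approach to C4 and that this would raise the barrier. It expected the forming bond to stay somewhat longer than for a small amine. The forecaster argued that the cyano group and the ring chlorine would slightly reduce the nucleophilicity of N9. It reasoned that the large polarisable framework would stabilise the developing charges. The forecaster concluded that these opposing effects would largely offset each other.

Behind both geometries and energies stands a neural network potential named OrbMol v2. Barriers start from the complex of the two partners, in gas-phase free energy (1 atm, 298 K, low modes after Grimme), save where noted.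

The calculation gives a 39.7 kcal/mol barrier for this step. The blind guess of 28.0 kcal/mol for the barrier ended up 11.7 kcal/mol too low. The path was traced from a single starting conformer.

Next comes the geometry of the saddle point. GFN2-xTB yielded charges and Wiberg bond orders. For the two bonds in question, the computed structure pairs an N9-C4 bond order of 0.43 in the transition state with a C4-Cl1 bond order of 0.48. Around C4 the optimised structure has an angle N9-C4-Cl1 of 175° at the saddle.

For the breaking bond, the computed lengths are C4-Cl1 measuring 1.79 Å at the start of the path and C4-Cl1 measuring 2.35 Å at the saddle point. The forecast of 2.42 Å for C4-Cl1 proved 0.07 Å too long.

The forming bond shows N9-C4 measuring 1.94 Å at the saddle and N9-C4 measuring 1.50 Å at the product end of the path. The blind guess of 1.98 Å for N9-C4 at the transition state turned out 0.04 Å too long. The potential was fitted to ωB97M-V in def2-TZVPD.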